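`C/[N+:2]([CH2-:8])=[CH:3]/c1ccc(F)cc1.Br[C:5]#[CH:9]`

Two bonds have to be made in this step, C3-C9 and C8-C5, and the drawing marks both as new: `C/[N+:2]([CH2-:8])=[CH:3]/c1ccc(F)cc1.Br[C:5]#[CH:9]>>C[N:2]1[CH2:8][C:5](Br)=[CH:9][C@@H:3]1c1ccc(F)cc1`. In `C/[N+:2]([CH2-:8])=[CH:3]/c1ccc(F)cc1` the nitrogen N2 bears a methyl group and stands between two carbons. C8 is a methylene end with the formal negative charge, N2 has the formal positive charge, and C3 is joined to N2 by a double bond and bears the fluorinated benzene ring and one hydrogen. In `Br[C:5]#[CH:9]` C5 bears the bromine, C9 bears a hydrogen, and the two are joined by a triple bond.

C3 and C9 have to meet, and so do C8 and C5. In `C[N:2]1[CH2:8][C:5](Br)=[CH:9][C@@H:3]1c1ccc(F)cc1` the atoms N2, C8, C5, C9 and C3 make a five-membered ring, and that ring carries no formal charge. C3-N2 drops to a single bond. C9-C5 is drawn double in the ring, with the bromine on C5 and the hydrogen on C9. N2 keeps its methyl group, C8 is a ring methylene between N2 and C5, and C3 is a stereocentre that bears the benzene ring.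

The step drawn here, read from left to right, is a 1,3-dipolar cycloaddition of an azomethine ylide to an alkyne.

Energies are given in electronic energy at B3LYP-D3(BJ)/def2-SVP in the gas phase, unless something else is named, and a barrier is counted from the complex of the two partners. Also, by bond order is meant the Wiberg bond order in the IAO basis. The atoms to look at are the two pairs that have to meet, C3 with C9 and C8 with C5. 2% into the stretch of the path in which the bonds change, the electronic energy at B3LYP-D3(BJ)/def2-SVP in the gas phase stands at 2.6 kcal/mol above the complex of the two partners; C3-C9 is 2.79 Å long (bond order 0.06), C8-C5 is 2.77 Å long (0.07).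

Where on the path does the transition state lie? The transition state lies at 20% of the stretch of the path in which the bonds change.

How high does that saddle point stand? The climb comes out as a 4.1 kcal/mol barrier in electronic energy above the complex of the two partners at B3LYP-D3(BJ)/def2-SVP in the gas phase. Beside it stands a 5.0 kcal/mol barrier in electronic energy above the complex of the two partners at ωB97M-V/def2-TZVP//B3LYP-D3(BJ)/def2-SVP in the gas phase.

How far have the bond changes come at the saddle point? Judged by how far the bond changes have come at the transition state, 17% on average (under 40% early, over 60% late), the transition state is early; the per cent of the stretch says where it lies on the way, which is another measure.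

The path has a single stage. Turn then again to C3-C9 and C8-C5, on the other side of the saddle point. 97% into the stretch of the path in which the bonds change, the electronic energy at B3LYP-D3(BJ)/def2-SVP in the gas phase stands at 62.9 kcal/mol below the complex of the two partners; C3-C9 is 1.71 Å long (bond order 0.89), C8-C5 is 1.53 Å long (0.99). At 97% of that stretch the path is not yet at its end: the energy there lies 20.0 kcal/mol above the minimum at the product end of the path. Overall, the calculation gives a -82.9 kcal/mol reaction energy in electronic energy between the minima at the two ends of the path at B3LYP-D3(BJ)/def2-SVP in the gas phase.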